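`[H]/[N:1]=[C:4]1/[C:9](N)=[O+:3][C@@H:7](OC)[CH-:5]1`

The forecaster thought first of charge: it pictured a five-membered ring carrying a formally negative carbon and a formally positive oxygen, opening to a neutral chain. The forecaster reasoned that cancelling the two charges, opening the small ring and gaining conjugation in the open chain should all push the step forward. It reasoned that the methoxy group on C7 would support positive character at that carbon as the ring oxygen departs. The forecaster argued that the amino group on C9 would not resist the change to a carbonyl. It thought that the negative carbon C5 was already placed to push toward C7, so that the atoms would need to travel only a short way. The forecaster concluded that the barrier should be very low, and that the transition state should come early along the path. It expected the breaking bond to be only somewhat stretched there.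

What do the drawn structures themselves say? The reactant is `[H]/[N:1]=[C:4]1/[C:9](N)=[O+:3][C@@H:7](OC)[CH-:5]1` and the product is `[H]/[N:1]=[C:4]([C:9](N)=[O:3])\[CH:5]=[CH:7]/OC`. In the ring, C7 carries the methoxy group and is joined to both O3 and C5. C7-O3 breaks. C7-C5 rises to a double bond. Nothing new is joined, and the ring of five atoms becomes a chain.

How long is the breaking bond to begin with, and how long at the saddle point? The calculation gives a C7-O3 distance of 1.56 Å at the reactant end of the path, and then a C7-O3 distance of 1.87 Å at the transition state. Is this point a true saddle? It carries a single imaginary frequency of 420i cm-1, and the path runs in one stage.

A length alone does not tell what remains of the bond, so bond orders are needed. A word on what they mean: the charges are IAO charges and the bond orders are of Wiberg's kind, in the IAO basis, at B3LYP-D3(BJ)/def2-SVP. The calculation gives C7-O3 with a bond order of 0.45 at the transition state, and C7-O3 has covered 39% of the way to its product bond order. What of its neighbours? The calculation finds C7-C5 with a bond order of 1.16 and C9-O3 with a bond order of 1.46. Does charge pile up on the two atoms that part? On the oxygen the calculation puts -0.32 e on O3 at the reactant end of the path and -0.40 e on O3 at the transition state. On the carbon it puts 0.28 e on C7 at the reactant end of the path and 0.27 e on C7 at the transition state.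

Now the energies, and with them a convention: what follows is electronic energy at ωB97M-V/def2-TZVP on geometries from B3LYP-D3(BJ)/def2-SVP in the gas phase wherever nothing else is named, with each barrier counted from the minimum at the reactant end of the path. How high is the climb, and how much does the answer depend on the method? By the calculation, on this one geometry the barrier in electronic energy above the minimum at the reactant end of the path in the gas phase comes to 4.6 kcal/mol at B3LYP-D3(BJ)/def2-SVP, 7.7 kcal/mol at M06-2X/def2-TZVP and 6.5 kcal/mol at ωB97M-V/def2-TZVP. Where does the path end? The calculation gives a reaction energy of -20.7 kcal/mol in electronic energy between the minima at the two ends of the path at ωB97M-V/def2-TZVP//B3LYP-D3(BJ)/def2-SVP in the gas phase.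

That leaves the three items to be checked one by one. On the length of the breaking bond: the blind forecast of 1.85 Å for C7-O3 at the transition state came out 0.02 Å too short, which counts as a hit. On the place of the transition state along the path: the blind forecast that the transition state would be early holds: the transition state is early. On the barrier: the blind forecast of 6.0 kcal/mol for the barrier in electronic energy above the minimum at the reactant end of the path at ωB97M-V/def2-TZVP//B3LYP-D3(BJ)/def2-SVP in the gas phase came out 0.5 kcal/mol too low, which counts as a hit.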